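Which bonds have to be made and broken in `C[C:1]#[N+:6][CH2-:9].C1CC1[N:3]=[CH2:7]>>C[C:1]1=[N:6][CH2:9][N:3](C2CC2)[CH2:7]1`?

As drawn, from left to right, this step is a 1,3-dipolar cycloaddition of a nitrile ylide to an imine.

Two new bonds have to be made, C1-C7 and C9-N3, and no pair of atoms bonded on the left comes apart entirely on the right. What is given up lies in multiple bonds: C7-N3 drops to a single bond, and the triple bond between C1 and N6 on the left stands as a double bond on the right. The left side holds two molecules. The nitrile ylide `[CH2-:9][N+:6]#[C:1]C` offers two reacting ends: C1 carries a methyl group, and C9 is a methylene end with the formal negative charge, while N6 bears the formal positive charge. The imine `[CH2:7]=[N:3]C1CC1` brings a methylene end at C7 and a cyclopropyl group on N3. The right side holds one molecule, `CC1=NCN(C2CC2)C1`, a five-membered ring that carries no formal charges.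

Everything here is at B3LYP-D3(BJ)/def2-SVP in the gas phase, the geometries and harmonic frequencies too; in this class two molecules become one; the two reaction energies told here are taken between the separate, relaxed molecules of the two sides, as the product side's energy less the reactant side's; 298.15 K, every species an ideal gas at 1 atm. The correction of this step is +18.8 kcal/mol: its reaction energy is -63.5 kcal/mol in electronic energy and -44.7 kcal/mol in free energy. +14.6 kcal/mol is the entropy term by itself: two freely moving molecules have become one, which trades translation and rotation for vibration; beside the entropy term stands +4.2 kcal/mol of zero-point energy and thermal enthalpy. For the 22,021 computed steps of whatever class in which two molecules become one, the largest with 28 non-hydrogen atoms, the corrections centre on a median of +18.1 kcal/mol, with four in five between +16.1 kcal/mol and +19.7 kcal/mol; where no class is known, add 18.1 kcal/mol to the electronic reaction energy and keep a margin of 2.0 kcal/mol. That count is mostly of cycloadditions, though, and a whole class of any kind can lie outside its margin, often at about 15 kcal/mol. In this class by itself 45 steps are counted: a median correction of +19.3 kcal/mol, with four in five from +18.7 kcal/mol to +20.1 kcal/mol; this step lies inside that range. Knowing the class sharpens the estimate: add 19.3 kcal/mol to the electronic reaction energy of a further step to reach the one in free energy, margin 0.8 kcal/mol (how far that range reaches from its median); what the margin covers is the correction's spread, not the error of a reaction energy. This step by the coarser rule: -45.4 kcal/mol, against -44.7 kcal/mol from the calculation, a gap of 0.7 kcal/mol, inside that rule's margin of 2.0 kcal/mol. By the class's rule the estimate is -63.5 kcal/mol plus 19.3 kcal/mol, or -44.2 kcal/mol: a gap of 0.5 kcal/mol to the computed -44.7 kcal/mol, inside that rule's margin of 0.8 kcal/mol; on this step the class's rule is the closer of the two.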